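`c1cn[n:3][c:9]([N:6]=[N+:2]=[N-:7])c1>>c1cn[n:3]2[n:7][n:2][n:6][c:9]2c1`

`CC(=O)c1cc[c:9]([N:6]=[N+:2]=[N-:7])[n:3]n1>>CC(=O)c1cc[c:9]2[n:6][n:2][n:7][n:3]2n1`

The two reactions shown share their class: either one, taken from left to right as drawn, is an azide-tetrazole ring closure.

The single change between the two structures is one substituent: the hydrogen member has a hydrogen atom on the ring carbon opposite C9, and the acetyl member has an acetyl group on that carbon. On the left-hand side of each reaction stands a six-membered ring with two adjacent nitrogen atoms, one of them N3, and with C9 next to N3. C9 carries an open azide chain of three nitrogen atoms, attached through N6, with N2 in the middle and N7 as its free end. On the right-hand side stands a fused bicyclic molecule: a five-membered tetrazole ring made up of C9, N6, N2, N7 and N3 shares C9 and N3 with the six-membered ring. The bond that the right-hand side has and the left-hand side lacks is N3-N7; the drawing shows no bond gone. In the acetyl member the group stands on the same ring carbon on both sides. That carbon is bonded to neither N3 nor C9: it lies three ring bonds from C9 along either path around the ring, and one unlabelled ring nitrogen separates it from N3.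

A reaction energy is, for both members, the difference between the reactant and the product, each at its lowest located minimum, left-hand side subtracted from right-hand side; lower means further towards the negative; at 1.0 kcal/mol or less apart, two reaction energies are too close to call; neither the kind of energy nor the medium changes: each number is an electronic reaction energy in the gas phase; at neither level is a structure relaxed again: reactants and products stand as optimised at B3LYP-D3(BJ)/def2-SVP.

At B3LYP-D3(BJ)/def2-SVP the reaction energy of the hydrogen member is -5.4 kcal/mol and that of the acetyl member -3.6 kcal/mol: the hydrogen member is lower in reaction energy by 1.8 kcal/mol.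

For the reaction energy at B3LYP-D3(BJ)/def2-TZVP the calculation returns -4.4 kcal/mol for the hydrogen member and -2.7 kcal/mol for the acetyl member: a difference of 1.7 kcal/mol, and the hydrogen member lies lower.

The acetyl member's reaction energy less the hydrogen member's equals the energy of an exchange on paper, in which the acetyl member's reaction runs forwards and the hydrogen member's backwards.

As the level changes, the hydrogen member's reaction energy shifts by +1.0 kcal/mol, the acetyl member's by +0.9 kcal/mol; that takes the difference from +1.8 kcal/mol to +1.7 kcal/mol: a change of 0.1 kcal/mol.

For 447 counted pairs from 391 reactions of the class, this change of level shifts a reaction energy by 0.1 kcal/mol and the difference within a pair by 0.1 kcal/mol, median sizes; in eight pairs out of ten the difference changes by at most 0.3 kcal/mol; for the 162 pairs that can be ranked at B3LYP-D3(BJ)/def2-SVP, the ranking at B3LYP-D3(BJ)/def2-TZVP is the same in 153, reversed in none and too close to call in 9; the pairs counted for the class include this pair.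

In the case of one more pair from this class, carry the difference at B3LYP-D3(BJ)/def2-SVP over unchanged; eight times out of ten the difference at B3LYP-D3(BJ)/def2-TZVP lies within 0.3 kcal/mol of that; the ranking is kept in 153 of 162 ranked pairs; here the difference is no steadier than a single reaction energy, whose median shift is 0.1 kcal/mol against 0.1 kcal/mol; the 0.3 kcal/mol reflects how the differences scatter, not how accurate either level is.

Held against that rule, this pair's difference changes by 0.1 kcal/mol, within the rule's 0.3 kcal/mol; at B3LYP-D3(BJ)/def2-SVP as at B3LYP-D3(BJ)/def2-TZVP, the lower reaction energy belongs to the hydrogen member.

How often such an estimate holds was counted on some computed cases of the class; for further cases it may hold less often.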